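Let us start with what the forecaster could see, and what it could not. It had the drawn structures, the list of bonds that change, the level and the medium. It had no number from the calculation: no energy, no distance, no charge. So put yourself in its place and look at the drawings. Partner A is `[NH2+:3]=[C-:9][OH:1]`, which bears O1, N3 and C9, and partner B is `CC[CH3:8]`, which bears H8 and C8. In partner A, C9 is joined to O1 and N3, and C9-N3 is drawn as a double bond. In partner B, C8 stands at the end of a chain of three carbons and holds H8. In the product, C9 carries O1, N3, the former H8 and C8, and C9-N3 drops to a single bond. Two bonds form, C9-H8 and C9-C8, and one breaks, C8-H8.

What did the forecaster make of this? The forecaster pictured the step as the insertion of a carbene into a carbon-hydrogen bond. It reasoned that the hydroxyl and amino groups would both donate lone-pair density into C9, and that this would make attack on an alkane sluggish. The forecaster argued that partner B would offer no help, since its primary carbon-hydrogen bond has no activating neighbour. It concluded that disturbing the donation at C9 should raise the barrier markedly against that of an unstabilized carbene. And the geometry? The forecaster pictured H8 moving toward C9 while C8 swings in. C8-H8 should then be substantially stretched at the transition state, and the C9-C8 distance should still be long. The forecaster judged that the transition state would sit in the central region of the path.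

Now to the calculation, beginning with the carbon-carbon contact. The saddle point has C9-C8 measuring 2.29 Å at the transition state, and the path ends with C9-C8 measuring 1.53 Å at the product end of the path. The blind forecast of 2.35 Å for C9-C8 at the transition state came out 0.06 Å too long, which counts as a hit.

What about the bond that breaks? The path opens with C8-H8 measuring 1.10 Å at the reactant end of the path and arrives at C8-H8 measuring 1.61 Å at the transition state. The forecast of 1.38 Å for C8-H8 came out 0.23 Å too short.

And the new bond to H8? At the saddle point you find C9-H8 measuring 1.16 Å, and then the path ends with C9-H8 measuring 1.11 Å at the product end of the path.

Lengths alone do not tell you how far each bond has come, so you need a second measure: by bond order is meant the Wiberg bond order in the IAO basis, by charge the IAO charge, at B3LYP-D3(BJ)/def2-SVP. For the two bonds to the heteroatoms, the saddle point carries a bond order of 1.23 for C9-N3 at the transition state and a bond order of 1.13 for C9-O1. Now the three bonds that form or break. C9-H8 has made 78% of its change in bond order. C9-C8 has made 53% of its change in bond order. C8-H8 has made 79% of its change in bond order. The three forming and breaking bonds have made 70% of their change in bond order on average. The blind forecast that the transition state would be central does not hold: this is a late transition state.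

Which motion carries the system across the saddle point? The structure has a single imaginary frequency of 1165i cm-1, and C8-H8 makes up 88% of the stretching of the three forming and breaking bonds in the imaginary mode. For the carbon-carbon contact, C9-C8 makes up 2% of the stretching of the three forming and breaking bonds in the imaginary mode.

Where does the charge sit? Take the carbene carbon: you start from C9 with a charge of 0.03 e at the reactant end of the path and come to C9 with a charge of 0.11 e at the transition state. On the migrating atom, you start from H8 with a charge of 0.12 e at the reactant end of the path and come to H8 with a charge of 0.19 e at the transition state. On its old partner, you start from C8 with a charge of -0.38 e at the reactant end of the path and come to C8 with a charge of -0.39 e at the transition state.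

Which pairing of frontier orbitals lies closer? The gap from the HOMO of partner B to the LUMO of partner A at B3LYP-D3(BJ)/def2-SVP, 9.5 eV, is larger than the gap from the HOMO of partner A to the LUMO of partner B at B3LYP-D3(BJ)/def2-SVP, 7.4 eV.

That leaves the question of cost. The level is ωB97M-V/def2-TZVP//B3LYP-D3(BJ)/def2-SVP in the gas phase and the energies are given in electronic energy, unless something else is named; a barrier is counted from the separated molecules. How is the work of bending the two molecules into their saddle-point shapes shared out? The electronic distortion energy of partner A at B3LYP-D3(BJ)/def2-SVP in the gas phase, 15.1 kcal/mol, is smaller than that of partner B, 41.9 kcal/mol. Against that stands an electronic interaction energy of -14.9 kcal/mol between the two distorted partners at the transition state at B3LYP-D3(BJ)/def2-SVP in the gas phase.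

How high is the climb, then? The barrier in electronic energy above the separated molecules in the gas phase, always with the saddle point and the minima on both sides as optimised at B3LYP-D3(BJ)/def2-SVP, comes to 42.1 kcal/mol at B3LYP-D3(BJ)/def2-SVP, 50.3 kcal/mol at M06-2X/def2-TZVP and 52.0 kcal/mol at ωB97M-V/def2-TZVP. The blind forecast of 35.0 kcal/mol for the barrier in electronic energy above the separated molecules at ωB97M-V/def2-TZVP//B3LYP-D3(BJ)/def2-SVP in the gas phase came out 17.0 kcal/mol too low.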